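`FC(F)[C:6]#[N+:5][S-:7].C[C:4](C)=[N:2]C(F)(F)F`

I start with what stays put. In both reactions the molecule `FC(F)C#[N+][S-]` adds across a carbon-nitrogen double bond, and the carbon of that double bond, C4, carries two methyl groups. The trifluoromethyl reaction as drawn is `FC(F)[C:6]#[N+:5][S-:7].C[C:4](C)=[N:2]C(F)(F)F>>C[C:4]1(C)[S:7][N:5]=[C:6](C(F)F)[N:2]1C(F)(F)F`. I read the labels. C6 is the chain carbon that holds the difluoromethyl group, N5 is the middle atom of the chain, and S7 is its end. C6-N2 forms and S7-C4 forms. N2-C4 drops to a single bond, and N5-C6 drops from a triple to a double bond. The product `CC1(C)SN=C(C(F)F)N1C(F)(F)F` has a five-membered ring, and the second reaction closes the same ring.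

The one change sits on N2. There the trifluoromethyl group gives way to a cyanomethyl group, in `C[C:4](C)=[N:2]CC#N`. N2 is an atom that gains a bond, so the change stands directly on a reacting atom. What does this swap do to the barrier? What changes at the transition state?

I need energies now, and I fix the terms: barriers are counted from the separated molecules; unless something else is named they are given in electronic energy, in the gas phase, at ωB97M-V/def2-TZVP//B3LYP-D3(BJ)/def2-SVP. The calculation settles the first question plainly. Going from the trifluoromethyl member to the cyanomethyl member lowers the barrier in electronic energy above the separated molecules at ωB97M-V/def2-TZVP//B3LYP-D3(BJ)/def2-SVP in the gas phase by 2.6 kcal/mol, from 3.1 kcal/mol to 0.5 kcal/mol. I note a second pair of numbers beside it: the barrier in electronic energy above the separated molecules at B3LYP-D3(BJ)/def2-SVP in the gas phase for the cyanomethyl member, -6.3 kcal/mol, is lower than that for the trifluoromethyl member, -2.5 kcal/mol.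

Now I look inside each transition state. The bond orders are of Wiberg's kind, in the IAO basis and the charges are IAO charges, at B3LYP-D3(BJ)/def2-SVP. Where do these saddle points stand on the path? The transition state is early in both members. How far have the forming bonds come? The mean share of their change in bond order that the two forming bonds have made at the transition state of the trifluoromethyl member, 27%, is larger than that at the transition state of the cyanomethyl member, 20%.

The group stands on N2. My next bond is C6-N2. Which of the two new bonds has come further in the cyanomethyl member? C6-N2 is further along than S7-C4 at the transition state of the cyanomethyl member. How evenly do the bonds change in each member? The synchronicity at the transition state of the trifluoromethyl member, 0.86, is larger than that at the transition state of the cyanomethyl member, 0.54.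

I go atom by atom now, starting at the site of the swap. N2 carries the group. The charge on N2 at the transition state of the trifluoromethyl member, -0.31 e, is more negative than that at the transition state of the cyanomethyl member, -0.22 e. C6 is the new neighbour of N2. The charge on C6 at the transition state of the cyanomethyl member, 0.08 e, is more negative than that at the transition state of the trifluoromethyl member, 0.11 e. C4 is its old neighbour. The charge on C4 at the transition state of the trifluoromethyl member, 0.23 e, and that at the transition state of the cyanomethyl member, 0.22 e, are about the same.

Where does each reaction end? The reaction energy in electronic energy between the separate, relaxed molecules of the two sides at ωB97M-V/def2-TZVP//B3LYP-D3(BJ)/def2-SVP in the gas phase for the trifluoromethyl member, -47.5 kcal/mol, is higher than that for the cyanomethyl member, -53.3 kcal/mol.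

One atom remains: S7, the end of the chain that bonds to C4. The charge on S7 at the transition state of the cyanomethyl member, -0.10 e, is more negative than that at the transition state of the trifluoromethyl member, -0.05 e. Does the charge on S7 go along with the barrier in this pair?

In this pair the lower barrier in electronic energy above the separated molecules at ωB97M-V/def2-TZVP//B3LYP-D3(BJ)/def2-SVP in the gas phase goes with the more negative charge on S7 at the transition state.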